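I have `C/[CH:8]=[N:7]\[N:9]=[C:1](\C)O>>C[CH:8]1[N:7]=[N:9][C:1]1(C)O` in front of me, and I start with the bonds. C1-C8 forms. That is the one new bond, and it closes the open chain on itself. C1-N9 drops to a single bond. C8-N7 drops to a single bond. N9-N7 rises to a double bond. C1 carries a methyl group and a hydroxyl group, C8 a methyl group and its hydrogen, and both carbons keep them. The product is drawn with a ring of C1, C8, N7 and N9, and its one double bond in that ring lies between the two nitrogens.

At the saddle point the reacting atoms form a ring of four atoms. I take that saddle point and the minima on both sides as optimised at B3LYP-D3(BJ)/def2-SVP. Every other level here is a single point on those geometries. So I have three things to ask. How high is the barrier at the geometry's own level? What do the other two levels give on the same structures? How far apart do the numbers stand?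

One convention comes before any energy: what follows is electronic energy at B3LYP-D3(BJ)/def2-SVP in the gas phase wherever nothing else is named, with each barrier counted from the minimum at the reactant end of the path. I begin at the geometry's own level, where the calculation gives a 66.9 kcal/mol barrier in electronic energy above the minimum at the reactant end of the path at B3LYP-D3(BJ)/def2-SVP in the gas phase. I note that and move on. Next comes a 68.3 kcal/mol barrier in electronic energy above the minimum at the reactant end of the path at B3LYP/def2-SVP//B3LYP-D3(BJ)/def2-SVP in the gas phase. The third level brings a 65.4 kcal/mol barrier in electronic energy above the minimum at the reactant end of the path at ωB97M-V/def2-TZVP//B3LYP-D3(BJ)/def2-SVP in the gas phase.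

Now the two ends of the path. What separates the minimum of the open chain from the minimum of the ring? The step has a reaction energy of 22.1 kcal/mol in electronic energy between the minima at the two ends of the path at B3LYP-D3(BJ)/def2-SVP in the gas phase. Beside it I write a reaction energy of 23.5 kcal/mol in electronic energy between the minima at the two ends of the path at B3LYP/def2-SVP//B3LYP-D3(BJ)/def2-SVP in the gas phase. The third value is a reaction energy of 15.0 kcal/mol in electronic energy between the minima at the two ends of the path at ωB97M-V/def2-TZVP//B3LYP-D3(BJ)/def2-SVP in the gas phase.

Back to the barrier, and to the distance of each level from the geometry's own. I keep the same order. Set against B3LYP-D3(BJ)/def2-SVP, B3LYP/def2-SVP//B3LYP-D3(BJ)/def2-SVP raises the barrier, counted from the minimum at the reactant end of the path, by 1.4 kcal/mol, both in electronic energy in the gas phase. That is one level done, and one remains. Set against B3LYP-D3(BJ)/def2-SVP, ωB97M-V/def2-TZVP//B3LYP-D3(BJ)/def2-SVP lowers the barrier, counted from the minimum at the reactant end of the path, by 1.4 kcal/mol, both in electronic energy in the gas phase.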